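I start at the reactant end of the path, with every bond as drawn on the left. The whole step is `C/[N+:3]([O-:5])=[CH:7]/c1cccs1.C[C:1](CC#N)=[CH2:4]>>C[N:3]1[O:5][C@@:1](C)(CC#N)[CH2:4][C@@H:7]1c1cccs1`. As drawn, from left to right, this step is a 1,3-dipolar cycloaddition of a nitrone to an alkene.

I take the nitrone, `C/[N+:3]([O-:5])=[CH:7]/c1cccs1`. N3 carries the positive charge, a methyl group and O5, and O5 carries the negative charge. C7 is double-bonded to N3 and bears a hydrogen and the thiophene ring. Now the alkene, `C[C:1](CC#N)=[CH2:4]`. C1 and C4 share the double bond. C4 is a terminal methylene. C1 holds a methyl group and a methylene arm ending in the cyano group.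

Next I read the right side, `C[N:3]1[O:5][C@@:1](C)(CC#N)[CH2:4][C@@H:7]1c1cccs1`. N3, O5, C1, C4 and C7 make a five-membered ring. I trace it atom by atom: N3 to O5, O5 to C1, C1 to C4, C4 to C7, C7 to N3. Two bonds form, C7-C4 and O5-C1. C7-N3 drops to a single bond. C4-C1 drops to a single bond. O5 ends up on the carbon that holds the methyl group and the arm. C7 ends up on the terminal methylene. The formal charges on N3 and O5 are gone on the right. The thiophene ring and the cyano group stand as drawn on the left.

That settles the drawing, and I move on to the calculation. Its transition state is exo, with methyl as the reference group, and the reacting atoms form a ring of five atoms there.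

I fix the conventions now. Energies are given in electronic energy at B3LYP-D3(BJ)/def2-SVP in the gas phase, unless something else is named, and a barrier is counted from the complex of the two partners. The bond orders are of Wiberg's kind, in the IAO basis.

I look at the pair C7 and C4, and the pair O5 and C1. 25% into the stretch of the path in which the bonds change, the electronic energy at B3LYP-D3(BJ)/def2-SVP in the gas phase stands at 19.1 kcal/mol above the complex of the two partners; C7-C4 is 2.41 Å long (bond order 0.15), O5-C1 is 2.30 Å long (0.14). The path has a single stage.

Where does the transition state lie? The transition state comes at 50% of the stretch of the path in which the bonds change. How high does it stand? The climb comes out as a barrier of 25.0 kcal/mol in electronic energy above the complex of the two partners at B3LYP-D3(BJ)/def2-SVP in the gas phase. Beside it comes a barrier of 26.9 kcal/mol in electronic energy above the complex of the two partners at ωB97M-V/def2-TZVP//B3LYP-D3(BJ)/def2-SVP in the gas phase. How far have the bond changes come there? Judged by how far the bond changes have come at the transition state, 43% on average (under 40% early, over 60% late), the transition state is central; the per cent of the stretch says where it lies on the way, which is another measure.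

I return to C7 and C4, and to O5 and C1. 97% into the stretch of the path in which the bonds change, the electronic energy at B3LYP-D3(BJ)/def2-SVP in the gas phase stands at 0.7 kcal/mol below the complex of the two partners; C7-C4 is 1.60 Å long (bond order 0.93), O5-C1 is 1.59 Å long (0.84). At 97% of that stretch the path is not yet at its end: the energy there lies 9.1 kcal/mol above the minimum at the product end of the path. The step has a reaction energy of -9.8 kcal/mol in electronic energy between the minima at the two ends of the path at B3LYP-D3(BJ)/def2-SVP in the gas phase. B3LYP-D3(BJ)/def2-SVP puts this step's reaction energy too high: on the same geometries ωB97M-V/def2-TZVP gives -19.2 kcal/mol.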